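`COC[N+:1]([BH-:7](C)C)=[C:4](C)C`

Two methyl groups sit on B7, another two sit on C4, and a methoxymethyl group sits on N1, in the step drawn as `COC[N+:1]([BH-:7](C)C)=[C:4](C)C>>COC[N:1]([B:7](C)C)[CH:4](C)C`. As drawn, from left to right, this step is a hydride shift from boron to carbon in the Lewis adduct of a borane and an imine. The step starts from the Lewis adduct of the borane and the imine, and the B-N bond stays; the saddle point and the path are computed here for that adduct alone, in the gas phase. The reactant `COC[N+:1]([BH-:7](C)C)=[C:4](C)C` is one molecule with two formal charges, plus on N1 and minus on B7, and it is neutral overall. In it, B7 has four bonds, one of them to the hydrogen H7, and N1 is joined to C4 by a double bond. C4 bears no hydrogen on this side. The product `COC[N:1]([B:7](C)C)[CH:4](C)C` is also one molecule, and it carries no formal charge. One bond is new on the product side, H7-C4, and one is gone, B7-H7. C4-N1 drops to a single bond. With H7 in place, C4 and its two methyl groups make up an isopropyl group on N1. B7 has three bonds on the product side and is the centre of a dimethylboryl group on N1. The two methyl groups on C4 are identical, and C4 is no stereocentre in the product. Throughout this class one molecule becomes another; both reaction energies are taken between the reactant and the product, each at its lowest located minimum, the reactant side's energy being taken off the product side's; the geometries, the harmonic frequencies and the energies all come from one level, B3LYP-D3(BJ)/def2-SVP in the gas phase. A correction of +2.3 kcal/mol leads from this step's reaction energy of -31.7 kcal/mol in electronic energy to -29.4 kcal/mol with zero-point energy. The correction is a change in zero-point energy, the energy that every vibration keeps even at absolute zero: as many molecules leave as entered, and what changes is how stiff the vibrations are. Across all classes, over 14,077 computed steps in which one molecule becomes another (none larger than 26 non-hydrogen atoms), around a median of 0.0 kcal/mol, four in five of the corrections lie from -0.9 kcal/mol to +1.8 kcal/mol; a step of an unknown class can go by its electronic reaction energy alone, give or take 1.8 kcal/mol. Among 90 counted steps of this class the median correction is +1.8 kcal/mol; +1.1 kcal/mol to +2.8 kcal/mol holds four in five; this step lies inside that range. The reaction energy with zero-point energy of a further step of this class is estimated by its electronic reaction energy plus 1.8 kcal/mol, the margin being 1.0 kcal/mol (how far that range reaches from its median); the margins told here describe the correction's spread, not the reaction energy's accuracy. On this step the coarser rule adds nothing: -31.7 kcal/mol against -29.4 kcal/mol computed, 2.3 kcal/mol apart, outside the coarser rule's margin of 1.8 kcal/mol. With the class known, -31.7 kcal/mol plus 1.8 kcal/mol comes to -29.9 kcal/mol, which leaves 0.5 kcal/mol to the computed -29.4 kcal/mol, inside the class's margin of 1.0 kcal/mol; on this step the class's rule is the closer of the two.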